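`CCC[CH2:7][OH:9].C[C@@H](OC(F)(F)F)[CH:8]=[O:3]`

Structures first. C7 of the alcohol carries a propyl chain, the hydroxyl group O9-H9 and the hydrogen H7. C8 is an aldehyde carbon double-bonded to O3, and its neighbouring carbon carries a methyl group and a trifluoromethoxy group. The reaction as drawn: `CCC[CH2:7][OH:9].C[C@@H](OC(F)(F)F)[CH:8]=[O:3]>>CCC[CH:7]=[O:9].C[C@@H](OC(F)(F)F)[CH2:8][OH:3]`. The step drawn here, read from left to right, is an uncatalysed transfer of two hydrogens from an alcohol to a carbonyl group. H7-C8 forms and H9-O3 forms, while H7-C7 breaks and O9-H9 breaks. C7-O9 rises to a double bond and C8-O3 drops to a single bond.

How high should the climb be? The forecaster reasoned that a double hydrogen transfer with no metal or acid to organise it would be demanding. It also expected poor alignment in the transition state. The forecaster thought that neither reacting centre would offer strong stabilisation for a developing charge separation. The forecaster concluded that the climb would lie well above that of typical polar additions.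

And the overall energy? The two halves should nearly cancel because one aldehyde would form while another would be consumed. The forecaster reasoned that the trifluoromethoxy group would pull density from the carbonyl and destabilise that aldehyde. Reducing it should release more energy than oxidising the plain primary alcohol would cost. The forecaster concluded that the step would end downhill.

Now the numbers. Energies are given in electronic energy at ωB97M-V/def2-TZVP//B3LYP-D3(BJ)/def2-SVP in the gas phase and a barrier is counted from the separated molecules, unless something else is named. The calculation finds a barrier that comes to 24.4 kcal/mol above the separated molecules, in electronic energy at ωB97M-V/def2-TZVP//B3LYP-D3(BJ)/def2-SVP in the gas phase. The blind forecast of 42.0 kcal/mol for the barrier in electronic energy above the separated molecules at ωB97M-V/def2-TZVP//B3LYP-D3(BJ)/def2-SVP in the gas phase proved 17.6 kcal/mol too high.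

Next, the kinds of energy for this one saddle point. Zero-point energy comes in with a barrier that comes to 21.9 kcal/mol above the separated molecules, in electronic energy with zero-point energy at ωB97M-V/def2-TZVP//B3LYP-D3(BJ)/def2-SVP in the gas phase. Enthalpy brings a barrier that comes to 21.2 kcal/mol above the separated molecules, in enthalpy at ωB97M-V/def2-TZVP//B3LYP-D3(BJ)/def2-SVP in the gas phase. Free energy gives a barrier that comes to 34.8 kcal/mol above the separated molecules, in free energy (harmonic, 1 atm) at ωB97M-V/def2-TZVP//B3LYP-D3(BJ)/def2-SVP in the gas phase.

Note to self: the treatment of low modes after Grimme places each vibration's entropy between that of a harmonic oscillator and that of a free rotor, closer to the rotor the softer the vibration, while zero-point energy and enthalpy stay harmonic.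

That treatment gives a barrier that comes to 35.8 kcal/mol above the separated molecules, in free energy (low modes after Grimme, 1 atm) at ωB97M-V/def2-TZVP//B3LYP-D3(BJ)/def2-SVP in the gas phase. The standard state comes next, with a barrier that comes to 32.9 kcal/mol above the separated molecules, in free energy (harmonic, 1 M) at ωB97M-V/def2-TZVP//B3LYP-D3(BJ)/def2-SVP in the gas phase. Its low-mode partner is a barrier that comes to 34.0 kcal/mol above the separated molecules, in free energy (low modes after Grimme, 1 M) at ωB97M-V/def2-TZVP//B3LYP-D3(BJ)/def2-SVP in the gas phase.

On the level of theory, one set of structures, the saddle point and the minima on both sides as optimised at B3LYP-D3(BJ)/def2-SVP, gives a barrier in electronic energy above the separated molecules in the gas phase of 15.2 kcal/mol at B3LYP-D3(BJ)/def2-SVP, 17.6 kcal/mol at PBE0-D3(BJ)/def2-TZVP, 23.1 kcal/mol at ωB97X-D/6-311+G(d,p) and 24.4 kcal/mol at ωB97M-V/def2-TZVP. Set against the geometry's own level, in electronic energy in the gas phase, the change from B3LYP-D3(BJ)/def2-SVP to PBE0-D3(BJ)/def2-TZVP//B3LYP-D3(BJ)/def2-SVP raises the barrier, counted from the separated molecules, by 2.4 kcal/mol. Likewise, in electronic energy in the gas phase, the change from B3LYP-D3(BJ)/def2-SVP to ωB97X-D/6-311+G(d,p)//B3LYP-D3(BJ)/def2-SVP raises the barrier, counted from the separated molecules, by 7.9 kcal/mol.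

Solvent goes in at the end. For acetonitrile, at B3LYP-D3(BJ)/def2-SVP, in electronic energy, a conductor-like polarizable continuum model of acetonitrile in place of the gas phase raises the barrier, counted from the separated molecules, by 2.3 kcal/mol. Alongside that, at B3LYP-D3(BJ)/def2-SVP, in electronic energy, the SMD (solvation model based on density) continuum model of acetonitrile in place of the gas phase raises the barrier, counted from the separated molecules, by 1.5 kcal/mol. For toluene, at B3LYP-D3(BJ)/def2-SVP, in electronic energy, a conductor-like polarizable continuum model of toluene in place of the gas phase raises the barrier, counted from the separated molecules, by 1.3 kcal/mol. To finish the media, at B3LYP-D3(BJ)/def2-SVP, in electronic energy, the SMD (solvation model based on density) continuum model of toluene in place of the gas phase moves the barrier, counted from the separated molecules, by 0.9 kcal/mol: the two values count as about the same.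

Where does the step lead? The step closes with a reaction energy that comes to -6.3 kcal/mol between the minima at the two ends of the path, in electronic energy at ωB97M-V/def2-TZVP//B3LYP-D3(BJ)/def2-SVP in the gas phase. A second figure is a reaction energy that comes to -6.2 kcal/mol between the minima at the two ends of the path, in electronic energy at B3LYP-D3(BJ)/def2-SVP in the gas phase. A third is a reaction energy that comes to -5.5 kcal/mol between the separate, relaxed molecules of the two sides, in electronic energy at ωB97M-V/def2-TZVP//B3LYP-D3(BJ)/def2-SVP in the gas phase. The blind forecast of -4.0 kcal/mol for the reaction energy in electronic energy between the separate, relaxed molecules of the two sides at ωB97M-V/def2-TZVP//B3LYP-D3(BJ)/def2-SVP in the gas phase proved 1.5 kcal/mol too high, which counts as a hit.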